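Start with what you can read off the reacting atoms in `C[C@H:1]1[CH:7]=[C:6](C2CCC2)[CH2:8][C:9]1=[O:2]>>C/[CH:1]=[CH:7]\[C:6](C1CCC1)=[CH2:8].[C-:9]#[O+:2]`. C1 carries a methyl group and one hydrogen, and it is the one stereocentre drawn in the molecule. C6 carries a cyclobutyl group, C7 one hydrogen and C8 two hydrogens, while C9 is the carbonyl carbon with O2 on it. As drawn, from left to right, this step is a cheletropic loss of carbon monoxide from a cyclic ketone to a diene.

What does the ketone look like, then? Walk round the ring and you pass C1, C7, C6, C8 and C9 and come back to C1: a five-membered, all-carbon ring. C7 and C6 share its one carbon-carbon double bond. The carbonyl carbon C9 stands between C1 and C8, and you will see that those two neighbours are what matter here. The cyclobutyl ring and the methyl group keep all their own bonds on both sides of the arrow.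

Which bonds have to go? Two of them: C1-C9 breaks and C8-C9 breaks. C9 then departs from the ring with O2 and nothing else. That pair of atoms is the small product, carbon monoxide, `[C-:9]#[O+:2]`, drawn with a formal minus charge on C9 and a formal plus charge on O2, and C9-O2 rises to a triple bond.

And the four ring carbons that remain? C1-C7 rises to a double bond, C6-C8 rises to a double bond, and C7-C6 drops to a single bond. The ring has opened to the diene `[CH2:8]=[C:6](/[CH:7]=[CH:1]\C)C1CCC1`, in which C1 has lost its stereocentre and C8 is now a terminal methylene end. On geometries from B3LYP-D3(BJ)/def2-SVP throughout: electronic energies in the gas phase, with barriers from the reactant at its lowest located minimum. +3.4 kcal/mol: by so much this step's barrier moves from B3LYP-D3(BJ)/def2-SVP, 57.3 kcal/mol, to ωB97M-V/def2-TZVP, 60.7 kcal/mol. Eight of ten of the 378 steps of its class computed alike show a move between +1.2 kcal/mol and +3.4 kcal/mol, with a median of +2.5 kcal/mol: this step lies at the upper edge of that span. A next step of this class computed alike: its barrier at B3LYP-D3(BJ)/def2-SVP plus the class's median, give or take 1.3 kcal/mol, is what to expect at ωB97M-V/def2-TZVP: it held in eight of ten or more of these steps. Held against this step: the sum, 59.8 kcal/mol, lies 0.9 kcal/mol from the barrier at ωB97M-V/def2-TZVP, 60.7 kcal/mol: inside the allowance.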